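`COC(=O)[CH:2]=[N+:3]=[N-:5].c1cc(C[C:9]#[CH:4])co1>>COC(=O)[C@@H:2]1[N:3]=[N:5][C:9](Cc2ccoc2)=[CH:4]1`

`CC(=O)[CH:2]=[N+:3]=[N-:5].c1cc(C[C:9]#[CH:4])co1>>CC(=O)[C@@H:2]1[N:3]=[N:5][C:9](Cc2ccoc2)=[CH:4]1`

The two reactions shown share their class: either one, taken from left to right as drawn, is a 1,3-dipolar cycloaddition of a diazo compound to an alkyne.

Both reactions use the same alkyne, and in both the same three atoms of the diazo end take part. On the left-hand side of the methoxycarbonyl member and of the acetyl member stand two separate molecules. One is the diazo compound: C2 carries one hydrogen and the changed group and is double-bonded to N3, and N3 is double-bonded to N5, with a formal plus on N3 and a formal minus on N5. The other is the alkyne, with a hydrogen on C4 and, on C9, a methylene link to a furan ring. On the right-hand side stands one molecule, with a five-membered ring of C2, N3, N5, C9 and C4 and no formal charges. Two bonds are new there: C2-C4 and N5-C9. No bond is gone outright: C2-N3 drops to a single bond, and C4-C9 drops to a double bond. The one group that differs is a methoxycarbonyl group in the methoxycarbonyl member and an acetyl group in the acetyl member. Each is joined through its carbonyl carbon, which bears a methoxy unit in the first and a methyl in the second. On both sides the group sits on C2, an atom whose bonds change. In the ring C2 is next to N3 and C4, and N5 and C9 lie one atom further off.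

Reactants and products keep their gas-phase structures, and the solvent model is applied to these in a single-point calculation; the reaction energies compared are electronic ones, from the single level B3LYP-D3(BJ)/def2-SVP; a difference of 1.0 kcal/mol or less is too close to call; above that, the lower reaction energy is the more negative or less positive one; either member's reaction energy is a difference between the separate, relaxed molecules of the two sides: right-hand side less left-hand side.

In the gas phase, -47.3 kcal/mol is computed as the reaction energy of the methoxycarbonyl member, -48.6 kcal/mol as that of the acetyl member, so that the acetyl member lies 1.3 kcal/mol lower.

In a conductor-like polarizable continuum model of acetonitrile the reaction energy of the methoxycarbonyl member is -47.9 kcal/mol and that of the acetyl member -47.2 kcal/mol: too close to call, the difference being 0.7 kcal/mol.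

On paper, the acetyl member's reaction forwards and the methoxycarbonyl member's backwards add up to an exchange, whose energy is the acetyl member's reaction energy less the methoxycarbonyl member's.

The step from the gas phase to the conductor-like model of acetonitrile changes the reaction energy of the methoxycarbonyl member by -0.6 kcal/mol and that of the acetyl member by +1.4 kcal/mol; the difference between the two changes by 2.0 kcal/mol, from -1.3 kcal/mol to +0.7 kcal/mol.

In this class, where 329 pairs of 315 reactions are counted, a pair's difference changes by a median of 0.6 kcal/mol, against 1.0 kcal/mol for a reaction energy alone, both as sizes; in eight pairs out of ten the change is 1.6 kcal/mol or less; of 261 pairs with a lower member in the gas phase, that member is still the lower in the conductor-like model of acetonitrile in 227, the other one in none, and the call is too close in 34; this pair was itself counted.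

If the pair is a new one of this class, carry the difference in the gas phase over unchanged; eight times out of ten the difference in the conductor-like model of acetonitrile lies within 1.6 kcal/mol of that; the lower member stays the lower in 227 of 261 pairs that can be ranked; for a single reaction energy the median shift is 1.0 kcal/mol, above the difference's 0.6 kcal/mol yet under two times that; whether the continuum model is right in itself, these counts do not say.

This pair's own difference changes by 2.0 kcal/mol between the two settings, outside the rule's 1.6 kcal/mol; the acetyl member lies lower in the gas phase, while in the conductor-like model of acetonitrile no lower member can be named.

How often such an estimate holds was counted on some computed cases of the class; for further cases it may hold less often.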